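`CC(C)/[CH:9]=[S+:4]/[O-:1].C[C:2](c1ccco1)=[CH2:6]>>CC(C)[C@H:9]1[S:4][O:1][CH2:6][C@:2]1(C)c1ccco1`

`CC(C)/[CH:9]=[S+:4]/[O-:1].C[C:2](C1CC1)=[CH2:6]>>CC(C)[C@@H:9]1[S:4][O:1][CH2:6][C@@:2]1(C)C1CC1`

The pair shown is made of two reactions of a single class: from left to right as drawn, a 1,3-dipolar cycloaddition of a sulfine (a thiocarbonyl oxide) to an alkene each time.

A single group separates the two structures: a 2-furyl group in the 2-furyl member, a cyclopropyl group in the cyclopropyl member. The left-hand side of each reaction holds two separate molecules. One is the sulfine, the same in both members, with an isopropyl group and a hydrogen on C9, a double bond from C9 to S4, and O1 attached to S4; S4 bears a positive and O1 a negative formal charge. The other is an alkene with C2 as its substituted end and C6 as its methylene end. The right-hand side of each reaction holds one neutral molecule, a five-membered ring with the atom sequence C9, S4, O1, C6, C2. Two bonds form, C9-C2 and O1-C6. C9-S4 drops to a single bond, and C2-C6 drops to a single bond. The formal charges on S4 and O1 are gone. On the left-hand side the changed group sits on C2, an alkene carbon that also bears a methyl group. On the right-hand side it sits on the same atom, a ring carbon bonded to C9 and C6: on each side, directly on an atom whose bonds change.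

The four numbers rest on the structures optimised in the gas phase; neither the kind of energy nor the level changes: each number is an electronic reaction energy at B3LYP-D3(BJ)/def2-SVP; lower means further towards the negative; at 1.0 kcal/mol or less apart, two reaction energies are too close to call; a reaction energy is, for both members, the difference between the separate, relaxed molecules of the two sides, left-hand side subtracted from right-hand side.

The 2-furyl member has a reaction energy of -37.3 kcal/mol in the gas phase, the cyclopropyl member one of -40.1 kcal/mol, so that the cyclopropyl member lies 2.8 kcal/mol lower.

In a conductor-like polarizable continuum model of acetonitrile the 2-furyl member shows a reaction energy of -33.8 kcal/mol, the cyclopropyl member one of -37.2 kcal/mol; the difference comes to 3.4 kcal/mol, and the lower value belongs to the cyclopropyl member.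

On paper, the cyclopropyl member's reaction forwards and the 2-furyl member's backwards add up to an exchange, whose energy is the cyclopropyl member's reaction energy less the 2-furyl member's.

The step from the gas phase to the conductor-like model of acetonitrile changes the reaction energy of the 2-furyl member by +3.5 kcal/mol and that of the cyclopropyl member by +2.9 kcal/mol; that takes the difference from -2.8 kcal/mol to -3.4 kcal/mol: a change of 0.6 kcal/mol.

For 480 pairs from 376 reactions of the class, the median sizes are 3.4 kcal/mol for the shift of a reaction energy and 0.6 kcal/mol for the change of a difference; in eight pairs out of ten the change stays at 1.1 kcal/mol or less; of 374 pairs with a lower member in the gas phase, that member is still the lower in the conductor-like model of acetonitrile in 338, the other one in none, and the call is too close in 36; that count includes this pair.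

For one more pair from the class, the difference in the gas phase is kept as the estimate in the conductor-like model of acetonitrile, with 1.1 kcal/mol either way covering eight cases out of ten; the lower member stays the lower in 338 of 374 pairs that can be ranked; the 0.6 kcal/mol of a difference compares with 3.4 kcal/mol for a reaction energy on its own: at least double; the accuracy of the continuum model is not what these counts test.

For this pair the rule is off by 0.6 kcal/mol, a miss within the 1.1 kcal/mol that covers eight pairs in ten; the cyclopropyl member stays the lower member, in the gas phase and in the conductor-like model of acetonitrile.

How often such an estimate holds was counted on some computed cases of the class; for further cases it may hold less often.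

The def2-SVP basis is too small for the bonds of oxidised sulfur. On the same geometries the more reliable ωB97M-V/def2-TZVP gives gas-phase reaction energies of -30.1 kcal/mol for the 2-furyl member and -32.1 kcal/mol for the cyclopropyl member.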